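`[CH2:5]=[S+:6][O-:3].CC(C)C(=O)[CH:8]=[CH2:1]`

Note to self, read the drawing before anything else. C8 is the alkene carbon that bears the acyl group, a carbonyl group carrying an isopropyl group; its partner C1 is a plain methylene end. In the other molecule C5 is also a methylene end, doubly bonded to S6; S6 carries the formal plus charge and O3, bonded to S6, the formal minus charge. The step as drawn: `[CH2:5]=[S+:6][O-:3].CC(C)C(=O)[CH:8]=[CH2:1]>>CC(C)C(=O)[C@@H:8]1[CH2:5][S:6][O:3][CH2:1]1`. The step drawn here, read from left to right, is a 1,3-dipolar cycloaddition of a sulfine (a thiocarbonyl oxide) to an alkene. On the left stand two molecules: the sulfine, a chain of C5, S6 and O3, and the vinyl ketone with its isopropyl group, whose alkene is C8-C1. On the right stands one molecule, a ring of five atoms running C8, C5, S6, O3, C1, with sulfur and oxygen as neighbours in the ring. Two bonds are new on the product side: C5-C8 forms between the methylene carbon of the sulfine and the acyl-bearing alkene carbon, and O3-C1 forms between the sulfine oxygen and the methylene end of the alkene. Two double bonds are gone: C5-S6 drops to a single bond, and C8-C1 drops to a single bond. The product as drawn has no formal charges. C8 becomes a stereocentre, drawn as a single configuration. The class is one in which two molecules become one; everything here is at B3LYP-D3(BJ)/def2-SVP in the gas phase, the geometries and harmonic frequencies too; a reaction energy here is the product side's energy less the reactant side's, taken between the separate, relaxed molecules of the two sides. The correction of this step is +5.2 kcal/mol: its reaction energy is -43.5 kcal/mol in electronic energy and -38.3 kcal/mol with zero-point energy. Zero-point energy is what vibrations hold even at absolute zero; where two molecules join, part of their translation and rotation turns into new vibrations, which add to the product side's zero-point energy. Whatever the class, over 22,029 computed steps in which two molecules become one, the largest with 28 non-hydrogen atoms, the correction has a median of +4.5 kcal/mol, and four in five lie between +3.4 kcal/mol and +5.6 kcal/mol; where no class is known, add 4.5 kcal/mol to the electronic reaction energy and keep a margin of 1.1 kcal/mol. That count is mostly of cycloadditions, though, and a whole class of any kind can lie outside its margin. The 512 steps counted for this class have their median correction at +4.7 kcal/mol, and four in five of the corrections lie between +4.3 kcal/mol and +5.1 kcal/mol; the step told here stands over that range. The reaction energy with zero-point energy of a further step of this class is estimated by its electronic reaction energy plus 4.7 kcal/mol, the margin being 0.4 kcal/mol (how far that range reaches from its median); the two margins come from how far the corrections scatter; the error of the level itself is in neither. The coarser rule, worked on this step, gives -39.0 kcal/mol where the calculation has -38.3 kcal/mol: 0.7 kcal/mol apart, inside the coarser rule's margin of 1.1 kcal/mol. Worked with the class's median, -43.5 kcal/mol plus 4.7 kcal/mol comes to -38.8 kcal/mol, 0.5 kcal/mol from the computed -38.3 kcal/mol, outside the class's margin of 0.4 kcal/mol; here the class's rule comes nearer. The def2-SVP basis is too small for the bonds of oxidised sulfur. With the geometries unchanged, a better level, ωB97M-V/def2-TZVP, gives this step an electronic reaction energy of -34.6 kcal/mol.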